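`COC[C@@H:1]1[CH:8]=[CH:2][CH2:4][O:7][S@:6]1=O>>COC/[CH:1]=[CH:8]/[CH:2]=[CH2:4].O=[S:6]=[O:7]`

`O=[S@@:6]1[O:7][CH2:4][CH:2]=[CH:8][C@H:1]1c1cccc(Cl)c1>>O=[S:6]=[O:7].Clc1cccc(/[CH:1]=[CH:8]/[CH:2]=[CH2:4])c1`

As drawn, from left to right, either reaction is a retro-hetero-Diels-Alder loss of sulfur dioxide from a sultine to a diene.

One change separates the two drawings: the group on C1, methoxymethyl in the methoxymethyl member and 3-chlorophenyl in the 3-chlorophenyl member. That places it directly on a reacting atom, as C1-S6 is one of the bonds that break. In the methoxymethyl member, C1 carries a methylene that holds the methoxy oxygen. In the 3-chlorophenyl member, C1 is bonded straight to a benzene ring, with chlorine meta to that attachment.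

Each reactant has a six-membered ring: C1, C8, C2, C4, O7, S6, closing onto C1. S6 also carries another oxygen outside the ring. C8 and C2 share the ring's one carbon-carbon double bond, C4 is a methylene, and C1 holds one hydrogen besides the group.

Two bonds break, the same two in both members: C1-S6 and C4-O7. No new bond joins atoms that were apart. Between the drawn ends, C1-C8 rises to a double bond, C2-C4 rises to a double bond, C8-C2 drops to a single bond, and O7-S6 rises to a double bond.

The products are sulfur dioxide, which keeps S6 and O7, and a diene running C1, C8, C2, C4, drawn trans at C1-C8, with the group on C1 and a bare methylene end at C4.

No lower barrier is named where the two lie within 1.0 kcal/mol; each structure is optimised at B3LYP-D3(BJ)/def2-SVP, and the harmonic frequencies are computed on it at the same level; all barriers here come from one level, B3LYP-D3(BJ)/def2-SVP, in the gas phase; both members' barriers are counted from the reactant at its lowest located minimum; for the free energies every molecule counts as an ideal gas at 1 atm and 298.15 K.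

The methoxymethyl member's barrier stands at 20.7 kcal/mol and the 3-chlorophenyl member's at 17.8 kcal/mol in electronic energy; the 3-chlorophenyl member's is the lower by 2.9 kcal/mol.

In free energy the calculation gives 18.4 kcal/mol for the methoxymethyl member and 15.9 kcal/mol for the 3-chlorophenyl member; between the two lies a gap of 2.5 kcal/mol, the 3-chlorophenyl member being the lower.

The methoxymethyl member's barrier moves by -2.3 kcal/mol from electronic energy to free energy, the 3-chlorophenyl member's by -1.9 kcal/mol; taken as the 3-chlorophenyl member's barrier less the methoxymethyl member's, the gap is -2.9 kcal/mol in electronic energy and -2.5 kcal/mol in free energy, a move of 0.4 kcal/mol.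

Across 289 counted pairs of 249 reactions in this class, barriers move by 1.9 kcal/mol in the median, gaps by 0.3 kcal/mol, each taken without its sign; in eight of ten pairs the gap moves by 0.6 kcal/mol at most; among the 148 pairs with a called gap in electronic energy the order is the same in free energy for 138, the other way round for none and too close to call for 10; the count takes in this pair too.

For a further pair of this class, take the gap in electronic energy as the estimate of the gap in free energy, usually to within 0.6 kcal/mol; the barriers themselves move at least twice as far: 1.9 kcal/mol in the median against 0.3 kcal/mol; what is counted is what the change of the kind of energy does to a pair's gap, not the error of the harmonic treatment.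

The gap of this pair moves by 0.4 kcal/mol, which lies within the 0.6 kcal/mol that covers eight cases of ten; the pair's order holds: the 3-chlorophenyl member has the lower barrier in electronic energy and in free energy.

How often such an estimate holds was counted on some computed cases of the class; for further cases it may hold less often.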